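Consider first the two partners as drawn. In the nitrone `c1ccc([N+:5](=[CH2:1])[O-:6])cc1` the reacting ends are the methylene carbon C1, which carries only hydrogens, and the oxygen O6, and the atom between them, N5, bears the phenyl group. In the alkene `C/[CH:2]=[CH:7]/C(F)(F)F` each reacting carbon carries one group, in a trans arrangement: C2 bears a methyl group and C7 a trifluoromethyl group.

Two bonds form in every case and a ring of five atoms results, but they can be different bonds. With the methyl-bearing carbon at carbon, C1-C2 and O6-C7 form, as drawn in `c1ccc([N+:5](=[CH2:1])[O-:6])cc1.C/[CH:2]=[CH:7]/C(F)(F)F>>C[C@H:2]1[CH2:1][N:5](c2ccccc2)[O:6][C@@H:7]1C(F)(F)F`, giving `C[C@H:2]1[CH2:1][N:5](c2ccccc2)[O:6][C@@H:7]1C(F)(F)F`. With the methyl-bearing carbon at oxygen, C1-C7 and O6-C2 form, as drawn in `c1ccc([N+:5](=[CH2:1])[O-:6])cc1.C/[CH:2]=[CH:7]/C(F)(F)F>>C[C@@H:2]1[O:6][N:5](c2ccccc2)[CH2:1][C@H:7]1C(F)(F)F`, giving `C[C@@H:2]1[O:6][N:5](c2ccccc2)[CH2:1][C@H:7]1C(F)(F)F`. Along all of these routes C1-N5 and C2-C7 drop to single bonds. Each way comes in an endo and an exo form, named by the methyl group, and the four paths share one starting pair.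

The forecaster reasoned that the trifluoromethyl group would concentrate the alkene's empty orbital on C2, and that the carbon-carbon bond would be the more decisive one. It reasoned that C1 should bond to C2 and O6 to C7. The forecaster argued that the trifluoromethyl group should go next to oxygen, because the carbon end would lie beside the phenyl group, a mistaken contrast, since the phenyl group is on the nitrogen, which adjoins both ends. The forecaster thought that the exo approach would keep the alkene's groups turned away from the phenyl ring (a mistake, since in this trans alkene an exo methyl group puts the trifluoromethyl group endo) and would lie slightly below endo in each pair. The forecaster judged that the exo path with the methyl-bearing carbon at carbon would have the lowest barrier, and that the endo path with the methyl-bearing carbon at oxygen would have the highest.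

Unless something else is named, barriers are counted from the separated molecules and given in electronic energy, in the gas phase, at ωB97M-V/def2-TZVP//B3LYP-D3(BJ)/def2-SVP. The blind forecast that the barriers would rise in the order the exo methyl-bearing carbon at carbon path, the endo methyl-bearing carbon at carbon path, the exo methyl-bearing carbon at oxygen path and the endo methyl-bearing carbon at oxygen path does not hold: in rising order of the barrier in electronic energy above the separated molecules at ωB97M-V/def2-TZVP//B3LYP-D3(BJ)/def2-SVP in the gas phase: the exo methyl-bearing carbon at oxygen path, 5.4 kcal/mol; the endo methyl-bearing carbon at oxygen path, 7.8 kcal/mol; the endo methyl-bearing carbon at carbon path, 9.0 kcal/mol; the exo methyl-bearing carbon at carbon path, 10.7 kcal/mol.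

Within the pair with the methyl-bearing carbon at oxygen, the exo methyl-bearing carbon at oxygen path is favoured over the endo methyl-bearing carbon at oxygen path, of the paths computed. The barrier in electronic energy above the separated molecules at ωB97M-V/def2-TZVP//B3LYP-D3(BJ)/def2-SVP in the gas phase of the exo methyl-bearing carbon at oxygen path lies 2.4 kcal/mol below that of the endo methyl-bearing carbon at oxygen path. Set against the two carbon paths, the barrier in electronic energy above the separated molecules at ωB97M-V/def2-TZVP//B3LYP-D3(BJ)/def2-SVP in the gas phase of the exo methyl-bearing carbon at oxygen path lies 3.6 kcal/mol below that of the endo methyl-bearing carbon at carbon path, and the barrier in electronic energy above the separated molecules at ωB97M-V/def2-TZVP//B3LYP-D3(BJ)/def2-SVP in the gas phase of the exo methyl-bearing carbon at oxygen path lies 5.3 kcal/mol below that of the exo methyl-bearing carbon at carbon path.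

The saddle points come next, and here bond orders are Wiberg bond orders in the IAO basis and charges are IAO charges, at B3LYP-D3(BJ)/def2-SVP. The transition state is early in all four paths. On average the two forming bonds stand at 35% of their change in bond order at the transition state of the endo methyl-bearing carbon at carbon path, and on average the two forming bonds stand at 34% of their change in bond order at the transition state of the exo methyl-bearing carbon at oxygen path. As to the balance between the two forming bonds, in rising order of the synchronicity at the transition state: the endo methyl-bearing carbon at carbon path, 0.86, and the exo methyl-bearing carbon at carbon path, 0.86, about the same; the exo methyl-bearing carbon at oxygen path, 0.98, and the endo methyl-bearing carbon at oxygen path, 0.99, about the same. At the transition state of the endo methyl-bearing carbon at oxygen path, C1-C7 and O6-C2 are about equally far along, and C1-C7 and O6-C2 are about equally far along at the transition state of the exo methyl-bearing carbon at oxygen path.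

The alkene carbons come out as C2 with a charge of -0.13 e at the transition state of the endo methyl-bearing carbon at carbon path and C7 with a charge of -0.16 e. The same two atoms come out as C2 with a charge of -0.03 e at the transition state of the endo methyl-bearing carbon at oxygen path and C7 with a charge of -0.25 e.

Turning to the products, in rising order of the reaction energy in electronic energy between the separate, relaxed molecules of the two sides at ωB97M-V/def2-TZVP//B3LYP-D3(BJ)/def2-SVP in the gas phase: the endo methyl-bearing carbon at oxygen path, -41.9 kcal/mol, and the exo methyl-bearing carbon at oxygen path, -41.9 kcal/mol, about the same; the endo methyl-bearing carbon at carbon path, -38.5 kcal/mol, and the exo methyl-bearing carbon at carbon path, -37.7 kcal/mol, about the same. Does the reaction energy go along with the barrier here?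

Among the four paths, in every pair that differs in both, the lower barrier in electronic energy above the separated molecules at ωB97M-V/def2-TZVP//B3LYP-D3(BJ)/def2-SVP in the gas phase goes with the lower reaction energy between the separate, relaxed molecules of the two sides; in two further pairs the barrier differs though the reaction energy does not.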